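`C=[C:6](C)[C:5](=[O:7])[N:1](C)C`

N1-C6 has to form, C5-C6 has to break and N1-C5 has to break in this reaction: `C=[C:6](C)[C:5](=[O:7])[N:1](C)C>>[O+:7]#[C-:5].C=[C:6](C)[N:1](C)C`. The class of this step gathers steps that start from one molecule, drawn from a public data set and recomputed at one level, in each of which, as here, a carbon-nitrogen bond forms, a carbon-carbon bond breaks, a carbon-nitrogen bond breaks and a carbon-oxygen double bond becomes a triple bond. In the steps of one class the same bonds change and the same ones share an atom; the members have at most 10 non-hydrogen atoms.

The reactant, `C=[C:6](C)[C:5](=[O:7])[N:1](C)C`, is the dimethylamide of methacrylic acid. Its carbonyl carbon C5 carries the double-bonded oxygen O7, the amide nitrogen N1 and the alkene carbon C6, and it has no hydrogen. N1 bears two methyl groups besides C5. C6 bears a methyl group and a double bond to a methylene end, and it has no hydrogen of its own either. Two bonds at C5 have to be given up: C5-C6 breaks and N1-C5 breaks. These are the two single bonds that tie the carbonyl carbon to the rest of the molecule. One bond has to be made: N1-C6 forms, between two atoms that in the reactant are both joined to C5 and not to each other. C5-O7 rises to a triple bond. At the saddle point three of the four labelled atoms form a ring and the other one lies outside it. The step yields two molecules from one. One is carbon monoxide, `[C-:5]#[O+:7]`, where C5 bears O7 and nothing else, with a formal minus charge on C5 and a formal plus charge on O7. The other is the enamine `C=[C:6](C)[N:1](C)C`, where N1 now stands directly on C6.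

One level throughout, B3LYP-D3(BJ)/def2-SVP, geometries and harmonic frequencies included; 298.15 K, an ideal gas at 1 atm; in this class one molecule passes through the saddle point; each barrier is taken from the minimum at the reactant end of the path. To reach a free energy of activation the electronic barrier is corrected for zero-point energy, for thermal enthalpy and, through minus the temperature times its change, for entropy. This step has an electronic barrier of 95.8 kcal/mol; in free energy it stands at 93.6 kcal/mol: a correction of -2.2 kcal/mol. Over 61 counted steps of the class: a median correction of -2.4 kcal/mol, -3.4 kcal/mol to -1.4 kcal/mol for four in five; this step's correction lies inside that range. The rule to carry over: electronic barrier less 2.4 kcal/mol gives the barrier in free energy, within 1.0 kcal/mol for at least four in five counted steps. Tried on this step: 95.8 kcal/mol with 2.4 kcal/mol taken off comes to 93.4 kcal/mol; the calculation gives 93.6 kcal/mol: 0.2 kcal/mol off, inside the margin.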